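A: Look first at what sits around the reacting atoms in `CC(=O)N(C)c1c[cH:5][cH:11][cH:8][c:9]1[O:4][CH2:6][CH:2]=[CH2:3]>>CC(=O)N(C)C1=C[CH:5]=[CH:11][C@@H:8]([CH2:3][CH:2]=[CH2:6])[C:9]1=[O:4]`. An allyl group hangs on O4, and O4 sits on the ring carbon C9. One ring neighbour of C9 is C8, which bears a hydrogen; the other ring neighbour bears a nitrogen with a methyl group and an acetyl group.

B: What does the drawing ask to change?

A: C8-C3 forms and O4-C6 breaks. C9-O4 rises to a double bond, C6-C2 rises to a double bond, and C2-C3 drops to a single bond. The product is a six-membered carbon ring with a ketone at C9 and the allyl group on C8. The step drawn here, read from left to right, is a Claisen-type [3,3]-sigmatropic rearrangement of an allyl vinyl or allyl aryl ether, sulfide or amine.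

B: And the shape at the saddle point?

A: The six atoms of the ring in which the bonds form and break lie as a boat.

B: What would one expect from the structures for the climb?

A: The forecaster reasoned that the ring must surrender part of its stabilization on the way up. It thought the boat would add to that cost. One would expect the amide group beside the oxygen to do nothing to lower the barrier.

B: And for the far end of the step?

A: The forecaster reasoned that the new carbon-carbon bond and the new carbonyl would be paid for by the lost ring stabilization. It expected the product to lie below the reactant. It thought the amide group would add a small extra gain by conjugating with its enone carbon.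

B: Now the calculation. What convention do we use?

A: Unless the sentence names something else, read every energy as electronic energy at ωB97M-V/def2-TZVP on geometries from B3LYP-D3(BJ)/def2-SVP in the gas phase and every barrier as measured from the reactant at its lowest located minimum. The step has a barrier that comes to 44.3 kcal/mol in electronic energy above the reactant at its lowest located minimum at ωB97M-V/def2-TZVP//B3LYP-D3(BJ)/def2-SVP in the gas phase. The blind forecast of 38.0 kcal/mol for the barrier in electronic energy above the reactant at its lowest located minimum at ωB97M-V/def2-TZVP//B3LYP-D3(BJ)/def2-SVP in the gas phase came out 6.3 kcal/mol too low.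

B: Zero-point energy next?

A: That correction yields a barrier that comes to 42.6 kcal/mol in electronic energy with zero-point energy above the reactant at its lowest located minimum at ωB97M-V/def2-TZVP//B3LYP-D3(BJ)/def2-SVP in the gas phase.

B: Enthalpy?

A: Enthalpy brings a barrier that comes to 42.3 kcal/mol in enthalpy above the reactant at its lowest located minimum at ωB97M-V/def2-TZVP//B3LYP-D3(BJ)/def2-SVP in the gas phase.

B: And free energy?

A: The harmonic treatment yields a barrier that comes to 43.4 kcal/mol in free energy (harmonic, 1 atm) above the reactant at its lowest located minimum at ωB97M-V/def2-TZVP//B3LYP-D3(BJ)/def2-SVP in the gas phase. Treating the low modes after Grimme brings a barrier that comes to 43.0 kcal/mol in free energy (low modes after Grimme, 1 atm) above the reactant at its lowest located minimum at ωB97M-V/def2-TZVP//B3LYP-D3(BJ)/def2-SVP in the gas phase.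

B: What does the standard state mean here?

A: The standard state of a free energy for a dissolved species is the reference concentration at which that species is counted, in place of a reference pressure. The harmonic treatment on that footing yields a barrier that comes to 43.4 kcal/mol in free energy (harmonic, 1 M) above the reactant at its lowest located minimum at ωB97M-V/def2-TZVP//B3LYP-D3(BJ)/def2-SVP in the gas phase. The treatment after Grimme on that footing brings a barrier that comes to 43.0 kcal/mol in free energy (low modes after Grimme, 1 M) above the reactant at its lowest located minimum at ωB97M-V/def2-TZVP//B3LYP-D3(BJ)/def2-SVP in the gas phase.

B: Where does the step lead?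

A: The path has a reaction energy of 12.4 kcal/mol in electronic energy between the minima at the two ends of the path at B3LYP-D3(BJ)/def2-SVP in the gas phase. It also has a reaction energy of 10.9 kcal/mol in electronic energy between the minima at the two ends of the path at ωB97M-V/def2-TZVP//B3LYP-D3(BJ)/def2-SVP in the gas phase. The step shows a reaction energy of 10.4 kcal/mol in electronic energy between the reactant and the product, each at its lowest located minimum at ωB97M-V/def2-TZVP//B3LYP-D3(BJ)/def2-SVP in the gas phase. The blind forecast of -4.0 kcal/mol for the reaction energy in electronic energy between the reactant and the product, each at its lowest located minimum at ωB97M-V/def2-TZVP//B3LYP-D3(BJ)/def2-SVP in the gas phase came out 14.4 kcal/mol too low.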